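Student: For `Clc1ccc([N:7]2[C:2](c3ccccc3)=[CH:9][C:5](=[O:10])[C:3]2=[O:4])cc1>>Clc1ccc(/[N:7]=[C:2](\c2ccccc2)[CH:9]=[C:5]=[O:10])cc1.[C-:3]#[O+:4]`, how high is the barrier, and what does the transition state look like?

Tutor: The forecaster thought that both bonds to C3 would break in one uneven motion, with C3 leaving along with its oxygen O4 while the other four ring atoms would unfold into an open chain.

Let us read the drawing slowly, so that you can see what that thought starts from. The ring on the left has five atoms: N7, C2, C9, C5 and C3. C3 is bonded to N7 and to C5, and it carries O4. C5 carries O10, so the two carbonyl groups stand side by side in the ring. N7 bears the chlorophenyl group, C2 bears the phenyl group, and C2 and C9 share the ring's double bond. The step drawn here, read from left to right, is a loss of carbon monoxide from a pyrrole-2,3-dione to an imidoylketene. Two bonds break, N7-C3 and C3-C5. On the right, the drawing has a double bond between N7 and C2, a double bond between C9 and C5, and a single bond between C2 and C9, while C3 and O4, now joined by a triple bond, stand apart as carbon monoxide.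

From these structures the forecaster went on to the two breaking bonds. The forecaster reasoned that C3-C5 should be intrinsically weak because two electron-poor carbons would be joined there. It expected that bond to be the one stretched furthest at the transition state. The forecaster argued that N7-C3 would keep its amide-type character and stay much closer to its starting length. The forecaster assumed that the barrier would have to pay for breaking two sigma bonds at once and for disrupting the ring conjugation. The forecaster concluded that the transition state should stand midway along the path because one bond would be well broken while the other would be only moderately stretched and the new pi bonds would be only partly formed.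

Now to the calculation. A saddle point with a single imaginary frequency of 200i cm-1 connects the two ends, and the path runs in one stage. Look at the nitrogen side of C3 in the optimised structures, which have N7-C3 at 1.41 Å at the reactant end of the path and N7-C3 at 2.12 Å at the transition state. The forecast of 1.62 Å for N7-C3 came out 0.50 Å too short. The carbon-carbon bond to C3 shows C3-C5 at 1.56 Å at the reactant end of the path and C3-C5 at 2.24 Å at the transition state. The forecast of 2.05 Å for C3-C5 came out 0.19 Å too short. The motion across the saddle point involves both bonds: of the stretching of the two breaking bonds in the imaginary mode, N7-C3 makes up 33%, and of the stretching of the two breaking bonds in the imaginary mode, C3-C5 makes up 67%.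

What does it cost to reach this geometry? Energies are given in enthalpy at ωB97M-V/def2-TZVP//B3LYP-D3(BJ)/def2-SVP in the gas phase, unless something else is named, and a barrier is counted from the minimum at the reactant end of the path. Across the methods on hand, with the saddle point and the minima on both sides kept as optimised at B3LYP-D3(BJ)/def2-SVP, the barrier in enthalpy above the minimum at the reactant end of the path in the gas phase comes to 38.3 kcal/mol at B3LYP-D3(BJ)/def2-SVP, 36.1 kcal/mol at B3LYP/6-31G(d), 36.3 kcal/mol at B3LYP-D3(BJ)/6-31G(d), 39.9 kcal/mol at ωB97X-D/def2-TZVP and 37.4 kcal/mol at ωB97M-V/def2-TZVP. The blind forecast of 33.0 kcal/mol for the barrier in enthalpy above the minimum at the reactant end of the path at ωB97M-V/def2-TZVP//B3LYP-D3(BJ)/def2-SVP in the gas phase came out 4.4 kcal/mol too low. The two ends of the path are separated by a reaction energy in enthalpy between the minima at the two ends of the path at ωB97M-V/def2-TZVP//B3LYP-D3(BJ)/def2-SVP in the gas phase that comes to 22.4 kcal/mol.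

That leaves your second question: where on the path does this structure stand? The charges are IAO charges and the bond orders are of Wiberg's kind, in the IAO basis, at B3LYP-D3(BJ)/def2-SVP. The bond order of N7-C3 at the transition state, 0.28, and that of C3-C5, 0.25, are about the same. Along the chain the saddle point has N7-C2 with a bond order of 1.60 at the transition state, C9-C2 with a bond order of 1.17 and C5-C9 with a bond order of 1.49. The two oxygens appear in C3-O4 with a bond order of 2.35 and O10-C5 with a bond order of 1.99. Bond by bond, N7-C3 has covered 75% of the way to its product bond order, and C3-C5 has covered 71% of the way to its product bond order. On average the two breaking bonds stand at 73% of their change in bond order. The blind forecast that the transition state would be central does not hold: the saddle point is late.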